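Groups at the reacting atoms first, straight off the drawing: `C=CC[N+:5](=[CH2:8])[O-:9].COC[CH:4]=[CH2:7]>>C=CC[N:5]1[CH2:8][CH2:7][C@H:4](COC)[O:9]1`. On the left, `C=CC[N+:5](=[CH2:8])[O-:9]` has an allyl group on N5, which also has a double bond to the methylene carbon C8 and a single bond to O9; N5 bears a formal positive charge and O9 a formal negative one. Its partner, `[CH2:7]=[CH:4]COC`, is allyl methyl ether: the alkene joins the methylene end C7 to C4, and C4 carries the methoxymethyl group and one hydrogen. As drawn, from left to right, this step is a 1,3-dipolar cycloaddition of a nitrone to an alkene. The product side holds one molecule, `C=CC[N:5]1[CH2:8][CH2:7][C@H:4](COC)[O:9]1`, an isoxazolidine: a five-membered ring that runs N5, C8, C7, C4, O9 and back to N5. Two bonds form. C8-C7 is the new bond between the two methylene carbons, and O9-C4 is the new bond from the oxygen to the carbon with the methoxymethyl group. C8-N5 drops to a single bond, and C7-C4 drops to a single bond. Both formal charges are gone from the drawing, with N5 and O9 neutral in the ring. C4 is a stereocentre in the product, drawn with one defined configuration, its four partners being O9, C7, the methoxymethyl group and hydrogen. Electronic energies in the gas phase are used throughout; one set of geometries, optimised at B3LYP-D3(BJ)/def2-SVP, serves both levels; each reaction energy is taken between the separate, relaxed molecules of the two sides. At M06-2X/def2-TZVP this step's reaction energy is -36.4 kcal/mol; at ωB97M-V/def2-TZVP it is -37.7 kcal/mol: the reaction energy shifts by -1.3 kcal/mol. In this class, with 482 steps counted, the shift has a median of -1.6 kcal/mol, eight of ten from -2.5 kcal/mol to -0.8 kcal/mol; among those counted, this step lies inside that span. For a further step in this class, take 1.6 kcal/mol off the value at M06-2X/def2-TZVP, and the result estimates its reaction energy at ωB97M-V/def2-TZVP, give or take 0.9 kcal/mol, that span's farthest reach from its median; that margin is on the change of level alone. Applied to this step, the rule turns -36.4 kcal/mol into -38.0 kcal/mol (less 1.6 kcal/mol); the value computed at ωB97M-V/def2-TZVP is -37.7 kcal/mol; the difference, 0.3 kcal/mol, is inside the margin.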